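`COC(=O)[C:4]1=[C:8](c2cccc([N+](=O)[O-])c2)[O:2][C:5](=[O:7])[C:3]1=[O:9]`

Start with the two bonds you have to break, O2-C5 and C5-C3, and find them in this reaction: `COC(=O)[C:4]1=[C:8](c2cccc([N+](=O)[O-])c2)[O:2][C:5](=[O:7])[C:3]1=[O:9]>>COC(=O)[C:4]([C:8](c1cccc([N+](=O)[O-])c1)=[O:2])=[C:3]=[O:9].[C-:5]#[O+:7]`.

As drawn, from left to right, this step is a loss of carbon monoxide from a furan-2,3-dione to an alpha-oxoketene.

Look at the left side. You have one molecule with a ring of five atoms, four carbons and one oxygen. Walk it with me: O2 joins C8 and C5, C5 joins C3, C3 joins C4, and C4 joins C8 by the ring's one carbon-carbon double bond. C5 carries O7 and C3 carries O9, each as a carbonyl oxygen. What sits on the other two ring carbons? C4 bears a methyl ester group, and C8 bears a phenyl ring with a nitro group meta to the point of attachment.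

Now the right side, which has two molecules. What has left the ring? C5 with its O7, and that pair is carbon monoxide, drawn with a triple bond, a negative formal charge on C5 and a positive one on O7. The other molecule is the alpha-oxoketene, an open chain in which C4 holds the ester group, C8 and C3. C8 is a ketone carbon between the nitrophenyl ring and C4, with O2 as its carbonyl oxygen. C3 stands between two double bonds, one to C4 and one to O9.

Which bonds are new? No new pair of atoms is joined. O2-C8 rises to a double bond. C3-C4 rises to a double bond as well, and C4-C8 drops to a single bond. C5-O7 rises to a triple bond.

Reaction energies are differences between the separate, relaxed molecules of the two sides; the energies are electronic, in the gas phase; one set of geometries, optimised at B3LYP-D3(BJ)/def2-SVP, serves both levels. From B3LYP/def2-SVP to B3LYP-D3(BJ)/def2-SVP this step's reaction energy goes from 16.8 kcal/mol to 19.6 kcal/mol: the reaction energy shifts by +2.8 kcal/mol. For this class (350 counted steps), the median shift is +3.0 kcal/mol and eight of ten fall between +2.6 kcal/mol and +3.2 kcal/mol; this step is among those counted and lies inside that span. On a further step of the class, add 3.0 kcal/mol to the value at B3LYP/def2-SVP, and the result estimates that step's reaction energy at B3LYP-D3(BJ)/def2-SVP; 0.4 kcal/mol is the margin, as far as that span reaches from the median; it is the shift's spread that the margin measures: how near either level comes to the true value is another matter. On this step: 16.8 kcal/mol plus 3.0 kcal/mol gives 19.8 kcal/mol; the calculation at B3LYP-D3(BJ)/def2-SVP has 19.6 kcal/mol; the difference, 0.2 kcal/mol, is inside the margin. On the same geometries the more reliable ωB97M-V/def2-TZVP gives this step a reaction energy of +9.9 kcal/mol.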